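On seeing `C=C/[CH:4]=[C:3](C(F)(F)C(F)(F)F)\[CH:6]=[CH:8]/[CH3:1]>>C=C[CH2:4]/[C:3](C(F)(F)C(F)(F)F)=[CH:6]\[CH:8]=[CH2:1]`, the forecaster pictured a cyclic transition state with the hydrogen bridging C1 and C4.

As drawn, from left to right, this step is a [1,5]-sigmatropic hydrogen shift.

Now read the structures for yourself. Follow the chain from C1 through C8, C6 and C3 to C4. H1 sits on C1, a methyl carbon, C4 carries a vinyl group, and the pentafluoroethyl group stands on C3. H1-C1 breaks and H1-C4 forms. C1-C8 rises to a double bond, C6-C3 rises to a double bond, C8-C6 drops to a single bond, and C3-C4 drops to a single bond.

How high should the climb be? The forecaster reasoned that the product would lose a conjugative link and an alkyl substituent on an alkene. It concluded that the step should run uphill, and that this should push the barrier somewhat above that of an ordinary unstrained chain. The forecaster assumed that the pentafluoroethyl group would take no part in the shift.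

And the geometry? The forecaster expected a roughly symmetric bridging hydrogen. It reasoned that the uphill product side should make the bond to C4 somewhat shorter than the bond to C1. It concluded that the transition state should stand near the middle of the path.

Now you can turn to the calculation. Unless the sentence names something else, read every energy as electronic energy at ωB97M-V/def2-TZVP on geometries from B3LYP-D3(BJ)/def2-SVP in the gas phase and every barrier as measured from the reactant at its lowest located minimum. Between the two ends of the step it places a reaction energy of 3.4 kcal/mol between the reactant and the product, each at its lowest located minimum, in electronic energy at ωB97M-V/def2-TZVP//B3LYP-D3(BJ)/def2-SVP in the gas phase.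

So how high is the saddle point? With the saddle point and the minima on both sides kept as optimised at B3LYP-D3(BJ)/def2-SVP, the barrier in electronic energy above the reactant at its lowest located minimum in the gas phase comes to 37.7 kcal/mol at B3LYP-D3(BJ)/def2-SVP, 39.3 kcal/mol at B3LYP-D3(BJ)/6-31G(d), 40.8 kcal/mol at M06-2X/6-311+G(d,p), 41.3 kcal/mol at M06-2X/def2-TZVP and 41.1 kcal/mol at ωB97M-V/def2-TZVP. The blind forecast of 37.0 kcal/mol for the barrier in electronic energy above the reactant at its lowest located minimum at ωB97M-V/def2-TZVP//B3LYP-D3(BJ)/def2-SVP in the gas phase lies 4.1 kcal/mol under the calculated value.

What does the path look like on its way up? The path runs in one stage.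

Next, follow the hydrogen itself. It begins on the methyl carbon, with H1-C1 measuring 1.10 Å at the reactant end of the path. The optimised saddle point has H1-C1 measuring 1.41 Å at the transition state. The forecast of 1.47 Å for H1-C1 is 0.06 Å longer than the calculated value and counts as a hit.

Now take the bond that the hydrogen ends up in. The product has H1-C4 measuring 1.11 Å at the product end of the path, and the saddle point has H1-C4 measuring 1.46 Å at the transition state. The forecast of 1.41 Å for H1-C4 is 0.05 Å shorter than the calculated value and counts as a hit. Put the two side by side and you get this: H1-C1 at the transition state, 1.41 Å, is shorter than H1-C4, 1.46 Å.

How far have the bonds come? You need one convention for that: the charges are IAO charges and the bond orders are of Wiberg's kind, in the IAO basis, at B3LYP-D3(BJ)/def2-SVP. The saddle point carries H1-C4 with a bond order of 0.43 at the transition state and H1-C1 with a bond order of 0.47. In terms of progress, H1-C4 has made 47% of its change in bond order, and H1-C1 has made 51% of its change in bond order. At the transition state, H1-C1 and H1-C4 are about equally far along.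

What about the carbon chain between them? There you find C1-C8 with a bond order of 1.41 at the transition state and C6-C3 with a bond order of 1.48. Beside these stand C8-C6 with a bond order of 1.40 and C3-C4 with a bond order of 1.27.

And the charges? Take them atom by atom. H1 carries a charge of 0.14 e on H1 at the reactant end of the path and a charge of 0.14 e on H1 at the transition state. C1 comes with a charge of -0.39 e on C1 at the reactant end of the path and a charge of -0.33 e on C1 at the transition state. At C4 you read a charge of -0.13 e on C4 at the reactant end of the path and a charge of -0.20 e on C4 at the transition state.

Where on the path does the saddle point stand? The two forming and breaking bonds have made 49% of their change in bond order on average. The blind forecast that the transition state would be central holds: the transition state is central.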